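Bonds to make and break in `C1C[C@H:8]([C:6]#[N:7])N1>>C1C[C@H:8]([N+:7]#[C-:6])N1`: N7-C8 forms, C6-C8 breaks. A class here gathers steps in which the same bonds change; in this step a carbon-nitrogen bond forms and a carbon-carbon bond breaks; its fellow members are steps that start from one molecule, from two public data sets, recomputed here. Of a structure only the changing bonds, and which of them have an atom in common, decide on membership; 10 non-hydrogen atoms is the largest member's size. The reactant is an azetidine, a saturated four-membered ring of three carbons and one nitrogen, with a hydrogen on that nitrogen and a cyano group on the neighbouring ring carbon. That ring carbon is C8. Its four partners are the ring nitrogen, a ring methylene, one hydrogen and C6, and it is a stereocentre as drawn. The cyano group is a carbon-nitrogen triple bond with C6 as its carbon and N7 as its nitrogen; N7 is the terminal atom, bonded to C6 alone, and C6 has C8 as its single-bond partner. No atom of the reactant has a formal charge. The molecule has six non-hydrogen atoms, and the product has the same atoms: this is an isomerisation with one molecule on each side. The product is an isocyanide: the new N7-C8 bond puts N7 on the ring carbon, N7 now bears a formal positive charge, and C6, now the terminal atom, bears a formal negative charge and has N7 as its only bonded neighbour. Both barriers are electronic energies in the gas phase, counted from the minimum at the reactant end of the path, on geometries from B3LYP-D3(BJ)/def2-SVP. Between B3LYP-D3(BJ)/def2-SVP and ωB97M-V/def2-TZVP this step's barrier moves by -2.0 kcal/mol: from 51.0 kcal/mol to 49.0 kcal/mol. Among the 297 steps of its class computed alike the median move is -1.9 kcal/mol; between -5.2 kcal/mol and +5.7 kcal/mol lie eight of ten: this step lies inside that span. The class's median move, -1.9 kcal/mol, is smaller than the allowance, so it is the allowance that counts; for a next step computed alike expect the barrier at ωB97M-V/def2-TZVP within 7.6 kcal/mol of its barrier at B3LYP-D3(BJ)/def2-SVP plus the class's median: of the steps counted, eight of ten or more bear that out. Left as it stands, this step's 51.0 kcal/mol at B3LYP-D3(BJ)/def2-SVP lies 2.0 kcal/mol from its barrier at ωB97M-V/def2-TZVP; once the median is added the distance is 0.1 kcal/mol (the sum: 49.1 kcal/mol): within the allowance. This step is one of the 297 steps counted.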